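What barrier and what reaction energy does each available level of theory give for the step `CS[C@@]1(C)C[C@H:2]2[CH:8]=[CH:5][C@@H:3]1[N:6]=[N:7]2>>CS[C@@]1(C)C[CH:2]=[CH:8][CH:5]=[CH:3]1.[N:7]#[N:6]`?

The bonds to be broken are C2-N7 and N6-C3, and no bond forms between atoms that start unbonded. Along the same atoms, C2-C8 and C3-C5 rise to double bonds, C5-C8 drops to a single bond, and N7-N6 rises to a triple bond. In the reactant, C2, C8, C5, C3, N6 and N7 make up a six-membered ring, with the two nitrogens as a bridge between C2 and C3. The four carbons also belong to a six-membered carbon ring that includes a methylene carbon and the carbon bearing the methyl and methylthio groups, and this carbon ring survives into the product. The step drawn here, read from left to right, is a retro-Diels-Alder loss of dinitrogen from the bicyclic adduct of an azine and an alkene.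

The saddle point and the minima on both sides were optimised at B3LYP-D3(BJ)/def2-SVP in gas phase, and each other level below is a single point on those geometries. Two things are open: how high is the saddle point above the reactant, and how far does that number differ from level to level?

Energies are given in electronic energy at B3LYP-D3(BJ)/def2-SVP in the gas phase, unless something else is named, and a barrier is counted from the reactant at its lowest located minimum. On the optimised structures, the calculation arrives at a barrier of 6.0 kcal/mol in electronic energy above the reactant at its lowest located minimum at B3LYP-D3(BJ)/def2-SVP in the gas phase. For the step as a whole, it has a reaction energy in electronic energy between the separate, relaxed molecules of the two sides at B3LYP-D3(BJ)/def2-SVP in the gas phase that comes to -38.5 kcal/mol.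

What happens when the dispersion term is left out, at B3LYP/def2-SVP? Here the saddle point stands at a barrier of 6.2 kcal/mol in electronic energy above the reactant at its lowest located minimum at B3LYP/def2-SVP//B3LYP-D3(BJ)/def2-SVP in the gas phase. The two sides of the step are separated by a reaction energy in electronic energy between the separate, relaxed molecules of the two sides at B3LYP/def2-SVP//B3LYP-D3(BJ)/def2-SVP in the gas phase that comes to -43.5 kcal/mol. At B3LYP-D3(BJ)/def2-SVP, in electronic energy, the D3(BJ) dispersion term moves the barrier, counted from the reactant at its lowest located minimum, by 0.2 kcal/mol, which counts as about the same.

The next question concerns the basis set, with the dispersion term kept. On those geometries, the calculation yields a barrier of 5.0 kcal/mol in electronic energy above the reactant at its lowest located minimum at B3LYP-D3(BJ)/6-31G(d)//B3LYP-D3(BJ)/def2-SVP in the gas phase. For the products it yields a reaction energy in electronic energy between the separate, relaxed molecules of the two sides at B3LYP-D3(BJ)/6-31G(d)//B3LYP-D3(BJ)/def2-SVP in the gas phase that comes to -37.1 kcal/mol. In electronic energy in the gas phase, the change from B3LYP-D3(BJ)/def2-SVP to B3LYP-D3(BJ)/6-31G(d)//B3LYP-D3(BJ)/def2-SVP moves the barrier, counted from the reactant at its lowest located minimum, by 1.0 kcal/mol, which counts as about the same.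

The last question concerns a change of both functional and basis set. On the same geometries, the saddle point comes out with a barrier of 8.4 kcal/mol in electronic energy above the reactant at its lowest located minimum at PBE0-D3(BJ)/def2-TZVP//B3LYP-D3(BJ)/def2-SVP in the gas phase. The products come out with a reaction energy in electronic energy between the separate, relaxed molecules of the two sides at PBE0-D3(BJ)/def2-TZVP//B3LYP-D3(BJ)/def2-SVP in the gas phase that comes to -34.4 kcal/mol. In electronic energy in the gas phase, the change from B3LYP-D3(BJ)/def2-SVP to PBE0-D3(BJ)/def2-TZVP//B3LYP-D3(BJ)/def2-SVP raises the barrier, counted from the reactant at its lowest located minimum, by 2.4 kcal/mol.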